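`O=[N+]([O-])c1ccc([N:6]=[N+:8]=[N-:9])cc1.N#C[C:4](C#N)=[CH2:7]`

Let's start with what stands on the board. On one side we have an azide whose N6 carries a benzene ring, and that ring has a nitro group para to the nitrogen. On the other side we have an alkene: C4 carries two cyano groups, and C7 is a bare methylene end. The reaction as drawn is `O=[N+]([O-])c1ccc([N:6]=[N+:8]=[N-:9])cc1.N#C[C:4](C#N)=[CH2:7]>>N#C[C:4]1(C#N)[N:6](c2ccc([N+](=O)[O-])cc2)[N:8]=[N:9][CH2:7]1`. The step drawn here, read from left to right, is a 1,3-dipolar cycloaddition of an azide to an alkene. Two bonds form, N6-C4 and N9-C7, so a ring of five atoms closes. C4-C7 drops to a single bond, and N6-N8 drops to a single bond.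

So how high is the pass between these two sides, and what do we mean when we say "the barrier" of this one saddle point? How far apart do its different readings lie, and where does the step end?

We need a convention here: Unless something else is named, an energy here is an electronic energy at ωB97M-V/def2-TZVP on geometries from B3LYP-D3(BJ)/def2-SVP in the gas phase and a barrier is counted from the separated molecules. On that footing, the saddle point stands at a barrier of 19.5 kcal/mol in electronic energy above the separated molecules at ωB97M-V/def2-TZVP//B3LYP-D3(BJ)/def2-SVP in the gas phase.

Now let's walk along the kinds of energy, one rung at a time. With zero-point energy included, the calculation has a barrier of 20.2 kcal/mol in electronic energy with zero-point energy above the separated molecules at ωB97M-V/def2-TZVP//B3LYP-D3(BJ)/def2-SVP in the gas phase. The next rung is enthalpy, where we find a barrier of 19.8 kcal/mol in enthalpy above the separated molecules at ωB97M-V/def2-TZVP//B3LYP-D3(BJ)/def2-SVP in the gas phase.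

The free energy of activation is the difference in Gibbs free energy between the transition state and the reactants in their chosen standard state, the quantity that enters transition state theory.

On that rung, the same saddle point carries a barrier of 32.2 kcal/mol in free energy (harmonic, 1 atm) above the separated molecules at ωB97M-V/def2-TZVP//B3LYP-D3(BJ)/def2-SVP in the gas phase. Read as a shift, at B3LYP-D3(BJ)/def2-SVP in the gas phase, free energy (harmonic, 1 atm) in place of electronic energy raises the barrier, counted from the separated molecules, by 12.7 kcal/mol. Next we change the handling of the low modes, and the board shows a barrier of 33.6 kcal/mol in free energy (low modes after Grimme, 1 atm) above the separated molecules at ωB97M-V/def2-TZVP//B3LYP-D3(BJ)/def2-SVP in the gas phase. Then we go back to the harmonic modes and move the standard state, which brings us to a barrier of 30.3 kcal/mol in free energy (harmonic, 1 M) above the separated molecules at ωB97M-V/def2-TZVP//B3LYP-D3(BJ)/def2-SVP in the gas phase. With both of those choices in place, we write down a barrier of 31.7 kcal/mol in free energy (low modes after Grimme, 1 M) above the separated molecules at ωB97M-V/def2-TZVP//B3LYP-D3(BJ)/def2-SVP in the gas phase.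

Where does the step lead once the ring has closed?

The path has a reaction energy of -8.9 kcal/mol in electronic energy between the minima at the two ends of the path at B3LYP-D3(BJ)/def2-SVP in the gas phase. It also has a reaction energy of -14.6 kcal/mol in electronic energy between the minima at the two ends of the path at ωB97M-V/def2-TZVP//B3LYP-D3(BJ)/def2-SVP in the gas phase.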